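Structures first: `CCO/[C:5]([CH:6]=[CH2:9])=[CH:3]/[CH:2]=[CH:7]\[CH3:8]>>CCO[C:5](=[CH:6]/[CH3:9])/[CH:3]=[CH:2]\[CH:7]=[CH2:8]`. C8 is the methyl end of the chain, bonded to C7 and carrying H8. C9 is the methylene end, bonded to C6. The ethoxy group sits on C5, whose chain neighbours are C3 and C6.

The step drawn here, read from left to right, is a [1,7]-sigmatropic hydrogen shift.

H8-C8 breaks and H8-C9 forms. C8-C7, C2-C3 and C5-C6 each rise to a double bond, while C7-C2, C3-C5 and C6-C9 each drop to a single bond.

From the structures one would expect a cyclic, helical saddle point, with H8 passing between opposite faces of the triene. The forecaster reasoned that coiling the chain to bring C8 near C9 would cost some conjugation, but that delocalization around the cycle would hold the barrier down. The forecaster thought the ethoxy group on C5 would soften the barrier slightly. The forecaster judged reactant and product nearly alike in bonding, with three conjugated double bonds on each side. It expected the product to gain a slightly more substituted internal alkene (a mistake, as each side has a trisubstituted and a disubstituted internal alkene) and to lose the cis arrangement around C7. On that reasoning, the step should be marginally downhill and close to thermoneutral.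

Now for numbers: the level is ωB97M-V/def2-TZVP//B3LYP-D3(BJ)/def2-SVP in the gas phase and the energies are given in electronic energy, unless something else is named; a barrier is counted from the reactant at its lowest located minimum. The calculation gives a 31.4 kcal/mol barrier in electronic energy above the reactant at its lowest located minimum at ωB97M-V/def2-TZVP//B3LYP-D3(BJ)/def2-SVP in the gas phase. The blind forecast of 23.0 kcal/mol for the barrier in electronic energy above the reactant at its lowest located minimum at ωB97M-V/def2-TZVP//B3LYP-D3(BJ)/def2-SVP in the gas phase came out 8.4 kcal/mol too low.

Zero-point energy comes in next, and the climb stands as a 29.0 kcal/mol barrier in electronic energy with zero-point energy above the reactant at its lowest located minimum at ωB97M-V/def2-TZVP//B3LYP-D3(BJ)/def2-SVP in the gas phase. The enthalpy of activation is the enthalpy difference between the saddle point and the reactant: electronic energy plus zero-point and thermal energy and the pressure-volume term, with no entropy term. For enthalpy, the step needs a 27.9 kcal/mol barrier in enthalpy above the reactant at its lowest located minimum at ωB97M-V/def2-TZVP//B3LYP-D3(BJ)/def2-SVP in the gas phase. Free energy brings a 30.7 kcal/mol barrier in free energy (harmonic, 1 atm) above the reactant at its lowest located minimum at ωB97M-V/def2-TZVP//B3LYP-D3(BJ)/def2-SVP in the gas phase. Treating the low modes after Grimme yields a 30.4 kcal/mol barrier in free energy (low modes after Grimme, 1 atm) above the reactant at its lowest located minimum at ωB97M-V/def2-TZVP//B3LYP-D3(BJ)/def2-SVP in the gas phase. Changing the standard state gives a 30.7 kcal/mol barrier in free energy (harmonic, 1 M) above the reactant at its lowest located minimum at ωB97M-V/def2-TZVP//B3LYP-D3(BJ)/def2-SVP in the gas phase and, with the Grimme treatment, a 30.4 kcal/mol barrier in free energy (low modes after Grimme, 1 M) above the reactant at its lowest located minimum at ωB97M-V/def2-TZVP//B3LYP-D3(BJ)/def2-SVP in the gas phase.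

Same geometries, other levels: with the saddle point and the minima on both sides kept as optimised at B3LYP-D3(BJ)/def2-SVP, the barrier in electronic energy above the reactant at its lowest located minimum in the gas phase comes to 25.4 kcal/mol at B3LYP-D3(BJ)/def2-SVP, 25.9 kcal/mol at B3LYP-D3(BJ)/6-31G(d), 27.2 kcal/mol at B3LYP-D3(BJ)/def2-TZVP, 24.0 kcal/mol at PBE0-D3(BJ)/def2-SVP and 31.4 kcal/mol at ωB97M-V/def2-TZVP. Set against B3LYP-D3(BJ)/def2-SVP, B3LYP-D3(BJ)/6-31G(d)//B3LYP-D3(BJ)/def2-SVP moves the barrier, counted from the reactant at its lowest located minimum, by 0.5 kcal/mol, which counts as about the same, both in electronic energy in the gas phase. Set against B3LYP-D3(BJ)/def2-SVP, B3LYP-D3(BJ)/def2-TZVP//B3LYP-D3(BJ)/def2-SVP raises the barrier, counted from the reactant at its lowest located minimum, by 1.8 kcal/mol, both in electronic energy in the gas phase. A change of functional is the remaining case: set against B3LYP-D3(BJ)/def2-SVP, PBE0-D3(BJ)/def2-SVP//B3LYP-D3(BJ)/def2-SVP lowers the barrier, counted from the reactant at its lowest located minimum, by 1.4 kcal/mol, both in electronic energy in the gas phase.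

Solvent comes last: going from the gas phase to a conductor-like polarizable continuum model of acetonitrile at B3LYP-D3(BJ)/def2-SVP, in electronic energy, moves the barrier, counted from the reactant at its lowest located minimum, by 0.6 kcal/mol, which counts as about the same, and going from the gas phase to the SMD (solvation model based on density) continuum model of acetonitrile at B3LYP-D3(BJ)/def2-SVP, in electronic energy, moves the barrier, counted from the reactant at its lowest located minimum, by 0.5 kcal/mol, which counts as about the same. The second pair runs the same way round: going from the gas phase to a conductor-like polarizable continuum model of toluene at B3LYP-D3(BJ)/def2-SVP, in electronic energy, moves the barrier, counted from the reactant at its lowest located minimum, by 0.3 kcal/mol, which counts as about the same, and going from the gas phase to the SMD (solvation model based on density) continuum model of toluene at B3LYP-D3(BJ)/def2-SVP, in electronic energy, moves the barrier, counted from the reactant at its lowest located minimum, by 0.1 kcal/mol, which counts as about the same.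

Now where the step leads. The path ends with a 2.8 kcal/mol reaction energy in electronic energy between the minima at the two ends of the path at ωB97M-V/def2-TZVP//B3LYP-D3(BJ)/def2-SVP in the gas phase. The calculation also has a 2.6 kcal/mol reaction energy in electronic energy between the minima at the two ends of the path at B3LYP-D3(BJ)/def2-SVP in the gas phase. It also gives a 2.5 kcal/mol reaction energy in electronic energy between the separate, relaxed molecules of the two sides at ωB97M-V/def2-TZVP//B3LYP-D3(BJ)/def2-SVP in the gas phase. The blind forecast of -1.0 kcal/mol for the reaction energy in electronic energy between the separate, relaxed molecules of the two sides at ωB97M-V/def2-TZVP//B3LYP-D3(BJ)/def2-SVP in the gas phase came out 3.5 kcal/mol too low.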